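In the diene `COC(=O)[C:1]1=[CH:4]C[CH:2]=[CH:7]1` a methyl ester group sits on C1, next to the ring carbon C4, while C2 at the other end of the diene carries only hydrogen. The partner `C[CH:9]=[O:3]` has a methyl group on C9 and nothing on O3. Two bonds form, C2-C9 and C4-O3, and the product `COC(=O)C1=C[C@@H]2C[C@H]1O[C@H]2C` is a bridged bicyclic ether. The reacting atoms form a ring of six at the exo saddle point.

The forecaster reasoned that the ester group pulls electron density out of the diene. It reasoned that the aldehyde is itself the electron-poor partner, so that the two would be badly paired and the climb would be costly. For the reaction energy the forecaster argued that two pi bonds are traded for two sigma bonds, which should release energy. It thought that the carbon-oxygen pi bond given up is a strong one and that the bridged skeleton would take back part of the release.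

A convention comes before any energy: what follows is electronic energy at ωB97M-V/def2-TZVP on geometries from B3LYP-D3(BJ)/def2-SVP in the gas phase wherever nothing else is named, with each barrier counted from the separated molecules. For the saddle point the calculation gives a barrier in electronic energy above the separated molecules at ωB97M-V/def2-TZVP//B3LYP-D3(BJ)/def2-SVP in the gas phase that comes to 21.9 kcal/mol. The blind forecast of 27.0 kcal/mol for the barrier in electronic energy above the separated molecules at ωB97M-V/def2-TZVP//B3LYP-D3(BJ)/def2-SVP in the gas phase came out 5.1 kcal/mol too high. On the energy of the product side, the blind forecast of -11.0 kcal/mol for the reaction energy in electronic energy between the separate, relaxed molecules of the two sides at ωB97M-V/def2-TZVP//B3LYP-D3(BJ)/def2-SVP in the gas phase came out 0.2 kcal/mol too high, which counts as a hit.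

The same saddle point can be quoted in other kinds of energy. As a start, going from electronic energy to electronic energy with zero-point energy at B3LYP-D3(BJ)/def2-SVP in the gas phase raises the barrier, counted from the separated molecules, by 2.6 kcal/mol. For the enthalpy, going from electronic energy to enthalpy at B3LYP-D3(BJ)/def2-SVP in the gas phase raises the barrier, counted from the separated molecules, by 1.5 kcal/mol. The harmonic free energy yields a barrier in free energy (harmonic, 1 atm) above the separated molecules at ωB97M-V/def2-TZVP//B3LYP-D3(BJ)/def2-SVP in the gas phase that comes to 37.5 kcal/mol. In the treatment of low modes after Grimme, the entropy of each vibration lies between that of a harmonic oscillator and that of a free rotor, closer to the rotor the softer the vibration, while zero-point energy and enthalpy stay harmonic. With it one finds a barrier in free energy (low modes after Grimme, 1 atm) above the separated molecules at ωB97M-V/def2-TZVP//B3LYP-D3(BJ)/def2-SVP in the gas phase that comes to 37.8 kcal/mol. Changing the standard state as well leaves a barrier in free energy (low modes after Grimme, 1 M) above the separated molecules at ωB97M-V/def2-TZVP//B3LYP-D3(BJ)/def2-SVP in the gas phase that comes to 35.9 kcal/mol.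

Next come other levels on the same geometries: the barrier in electronic energy above the separated molecules in the gas phase, always with the saddle point and the minima on both sides as optimised at B3LYP-D3(BJ)/def2-SVP, comes to 18.5 kcal/mol at B3LYP-D3(BJ)/def2-SVP, 22.1 kcal/mol at B3LYP-D3(BJ)/def2-TZVP, 22.4 kcal/mol at M06-2X/def2-TZVP, 23.0 kcal/mol at ωB97X-D/6-311+G(d,p) and 21.9 kcal/mol at ωB97M-V/def2-TZVP. Continuum solvent stands at the end of the survey. For acetonitrile, going from the gas phase to the SMD (solvation model based on density) continuum model of acetonitrile at B3LYP-D3(BJ)/def2-SVP, in electronic energy, raises the barrier, counted from the separated molecules, by 1.8 kcal/mol. For toluene, going from the gas phase to the SMD (solvation model based on density) continuum model of toluene at B3LYP-D3(BJ)/def2-SVP, in electronic energy, raises the barrier, counted from the separated molecules, by 1.6 kcal/mol.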